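`CC[C:2](=[O:6])/[C:9](C(F)F)=[C:1](/C)[O:7][SiH:3](C)C`

A difluoromethyl group sits on C9, the carbon between C1 and C2, on both sides of the reaction `CC[C:2](=[O:6])/[C:9](C(F)F)=[C:1](/C)[O:7][SiH:3](C)C>>CC/[C:2]([O:6][SiH:3](C)C)=[C:9](\C(F)F)[C:1](C)=[O:7]`. As drawn, from left to right, this step is a 1,5-shift of a silyl group between the two oxygens of a silyl enol ether of a 1,3-dicarbonyl compound. In the reactant, C2 is a ketone carbon: it bears an ethyl group, carries O6 as its carbonyl oxygen and is joined to C9 by a single bond. C9 is doubly bonded to C1, and C1 bears a methyl group and O7. O7 links C1 to silicon. Si3 bears one hydrogen and two methyl groups, and all three stay on it through the step. O6 has no bond to silicon in the reactant. The chain C2, C9, C1 therefore has an oxygen at each end, one of them silylated and one carbonyl. The two ends also carry different groups, ethyl at C2 and methyl at C1, so reactant and product are two different molecules and the step is no degenerate exchange. One bond forms and one breaks, both at silicon: O6-Si3 is the new bond, and O7-Si3 breaks. C2-C9 rises to a double bond, and so does C1-O7. O6-C2 drops to a single bond, and so does C9-C1. No carbon-carbon bond forms or breaks. New in the product are the silyl group on O6, the double bond between C2 and C9, and the carbonyl group at C1, which now bears O7 and its methyl group. On geometries from B3LYP-D3(BJ)/def2-SVP throughout: electronic energies in the gas phase, with barriers from the reactant at its lowest located minimum. This step's barrier reads 6.1 kcal/mol at B3LYP/def2-SVP and 5.7 kcal/mol at B3LYP-D3(BJ)/def2-SVP, a move by -0.4 kcal/mol. Among the 49 steps of its class computed alike the median move is -0.3 kcal/mol; between -0.8 kcal/mol and +0.5 kcal/mol lie eight of ten: this step lies inside that span. Between B3LYP/def2-SVP and B3LYP-D3(BJ)/def2-SVP the class's median move is small, -0.3 kcal/mol: on a next step of this class computed alike it is the allowance that counts: 0.8 kcal/mol around the barrier at B3LYP/def2-SVP with the median added, as in eight of ten or more of these steps. This step's own sum, 5.8 kcal/mol, misses its barrier at B3LYP-D3(BJ)/def2-SVP by 0.1 kcal/mol: within the allowance.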